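In `[CH:8]#[N+:9][CH2-:2].C[C:7](C1CC1)=[CH2:3]>>C[C@@:7]1(C2CC2)[CH2:2][N:9]=[CH:8][CH2:3]1`, the bonds to be made are C8-C3 and C2-C7, and C3-C7 drops to a single bond. As drawn, from left to right, this step is a 1,3-dipolar cycloaddition of a nitrile ylide to an alkene.

What is the ylide? The ylide `[CH:8]#[N+:9][CH2-:2]` is a chain of three heavy atoms: C8, N9 and C2. C8 carries one hydrogen and is joined to N9 by a triple bond. N9 stands in the middle with the formal positive charge, and a single bond as drawn joins it to C2. C2 is a methylene end with the formal negative charge.

What is the alkene? The alkene `[CH2:3]=[C:7](C)C1CC1` has its double bond between C3 and C7. C3 is a methylene end with two hydrogens. C7 bears a methyl group and a cyclopropyl group, and it carries no hydrogen.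

Which end meets which? C8, the carbon with the one hydrogen, bonds to C3, the methylene end of the alkene. C2, the methylene end of the ylide, bonds to C7, the carbon with the two groups.

What is new in the product? Every heavy atom of both molecules stands in `C[C@:7]1(C2CC2)[CH2:3][CH:8]=[N:9][CH2:2]1`, which holds a five-membered ring of C7, C2, N9, C8 and C3, closed by the two new bonds. The triple bond of the ylide is now a double bond in that ring, and the formal charges are gone. C7 now has four carbon neighbours: the methyl group, the cyclopropyl group, C2 and C3. The product is drawn with one configuration at C7.

Barriers from the separated molecules, in electronic energy, in the gas phase, on geometries optimised at B3LYP-D3(BJ)/def2-SVP.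

This step's barrier reads 7.6 kcal/mol at B3LYP-D3(BJ)/def2-SVP and 9.5 kcal/mol at B3LYP-D3(BJ)/def2-TZVP, a move by +1.9 kcal/mol. The 102 steps of its class computed alike show +1.8 kcal/mol in the median for that change, eight of ten between +1.4 kcal/mol and +2.2 kcal/mol: this step lies inside that span. Add the class's median to a barrier at B3LYP-D3(BJ)/def2-SVP: in eight of ten or more of these steps the sum lay within 0.4 kcal/mol of the barrier at B3LYP-D3(BJ)/def2-TZVP; on a next step of the class allow for as much. Held against this step: the sum, 9.4 kcal/mol, lies 0.1 kcal/mol from the barrier at B3LYP-D3(BJ)/def2-TZVP, 9.5 kcal/mol: inside the allowance.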